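`CC[C:3]#[CH:5].C1CO[BH:6]O1`

Here is the job: C5-B6 has to form, C3-H6 has to form and B6-H6 has to break, in `CC[C:3]#[CH:5].C1CO[BH:6]O1>>CC/[CH:3]=[CH:5]/[B:6]1OCCO1`. On the left, the alkyne `[CH:5]#[C:3]CC` has C5 as its end carbon and C3 as its inner carbon, which carries the ethyl group. The borane `[BH:6]1OCCO1` is a five-membered ring with two oxygens. B6 stands between those oxygens and carries H6. On the right, boron stands on C5, the former H6 stands on C3, and C5-C3 is drawn as a double bond.

The step drawn here, read from left to right, is a hydroboration of an alkyne by a free monomeric borane, boron and hydrogen adding to one side over four centres.

How high is the barrier to this step? And how far does that figure move when the kind of energy, the level and the medium change?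

A starting point is needed for all of this: the level is ωB97M-V/def2-TZVP//B3LYP-D3(BJ)/def2-SVP in the gas phase, the energies are given in electronic energy and a barrier is counted from the separated molecules, unless something else is named. For the plain electronic energy, the calculation gives a barrier that comes to 32.3 kcal/mol in electronic energy above the separated molecules at ωB97M-V/def2-TZVP//B3LYP-D3(BJ)/def2-SVP in the gas phase.

Now take the kinds of energy in turn. The zero-point correction brings a barrier that comes to 32.3 kcal/mol in electronic energy with zero-point energy above the separated molecules at ωB97M-V/def2-TZVP//B3LYP-D3(BJ)/def2-SVP in the gas phase. The enthalpy of activation is the difference in heat content between the saddle point and the separated molecules. Enthalpy gives a barrier that comes to 31.7 kcal/mol in enthalpy above the separated molecules at ωB97M-V/def2-TZVP//B3LYP-D3(BJ)/def2-SVP in the gas phase. Moving to free energy, we get a barrier that comes to 44.3 kcal/mol in free energy (harmonic, 1 atm) above the separated molecules at ωB97M-V/def2-TZVP//B3LYP-D3(BJ)/def2-SVP in the gas phase. The treatment of the low modes is the next thing to change, and that gives a barrier that comes to 44.6 kcal/mol in free energy (low modes after Grimme, 1 atm) above the separated molecules at ωB97M-V/def2-TZVP//B3LYP-D3(BJ)/def2-SVP in the gas phase. A change of standard state then gives a barrier that comes to 42.4 kcal/mol in free energy (harmonic, 1 M) above the separated molecules at ωB97M-V/def2-TZVP//B3LYP-D3(BJ)/def2-SVP in the gas phase. With both changes in place, the figure is a barrier that comes to 42.7 kcal/mol in free energy (low modes after Grimme, 1 M) above the separated molecules at ωB97M-V/def2-TZVP//B3LYP-D3(BJ)/def2-SVP in the gas phase.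

What happens when the structures stay put and only the method changes? In the calculation, keeping the structures of the saddle point and of the minima on both sides as B3LYP-D3(BJ)/def2-SVP gave them, the barrier in electronic energy above the separated molecules in the gas phase is 30.5 kcal/mol at B3LYP-D3(BJ)/def2-SVP, 37.3 kcal/mol at B3LYP/6-31G(d), 32.3 kcal/mol at B3LYP-D3(BJ)/6-31G(d) and 32.3 kcal/mol at ωB97M-V/def2-TZVP. Two of those values can be read as steps away from the level of the geometry. For the first, set against B3LYP-D3(BJ)/def2-SVP, B3LYP/6-31G(d)//B3LYP-D3(BJ)/def2-SVP raises the barrier, counted from the separated molecules, by 6.8 kcal/mol; both barriers are in electronic energy in the gas phase. For the second, set against B3LYP-D3(BJ)/def2-SVP, B3LYP-D3(BJ)/6-31G(d)//B3LYP-D3(BJ)/def2-SVP raises the barrier, counted from the separated molecules, by 1.8 kcal/mol; both barriers are in electronic energy in the gas phase.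

The medium comes last, with two solvents and two continuum models for each. For the first pairing, the barrier, counted from the separated molecules, falls by 1.2 kcal/mol on the way from the gas phase into a conductor-like polarizable continuum model of acetonitrile, at B3LYP-D3(BJ)/def2-SVP, in electronic energy. For the second, the barrier, counted from the separated molecules, moves by 0.7 kcal/mol on the way from the gas phase into the SMD (solvation model based on density) continuum model of acetonitrile, at B3LYP-D3(BJ)/def2-SVP, in electronic energy: the two values count as about the same. Turning to the other solvent, the barrier, counted from the separated molecules, moves by 0.6 kcal/mol on the way from the gas phase into a conductor-like polarizable continuum model of toluene, at B3LYP-D3(BJ)/def2-SVP, in electronic energy: the two values count as about the same. For the final pairing, the barrier, counted from the separated molecules, moves by 0.5 kcal/mol on the way from the gas phase into the SMD (solvation model based on density) continuum model of toluene, at B3LYP-D3(BJ)/def2-SVP, in electronic energy: the two values count as about the same.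

Where does the step lead? The path shows a -45.9 kcal/mol reaction energy in electronic energy between the minima at the two ends of the path at B3LYP-D3(BJ)/def2-SVP in the gas phase. The step has a -44.0 kcal/mol reaction energy in electronic energy between the minima at the two ends of the path at ωB97M-V/def2-TZVP//B3LYP-D3(BJ)/def2-SVP in the gas phase.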